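Let us be clear about what the forecaster could see, and what not. It had the two drawn structures, the list of bonds that change, the level and the medium. It had no number from any calculation. You have the same drawings: the reactant `CC(C)(N)[c:1]1[cH:6][c:7](N)[n:3][nH:9]1` is a five-membered ring of three carbons and two nitrogens, and the product `CC(C)(N)[C:1]12[N:3]([C:7](N)=[CH:6]1)[NH:9]2` is a bicycle.

What changes between the two drawings? One new bond, C1-N3, forms. With it a three-membered ring of C1, N3 and N9 stands beside a four-membered ring of C1, C6, C7 and N3. In the drawings no bond breaks.

How did the forecaster reason from there? The forecaster reasoned that the delocalised ring system would be given up entirely in exchange for two small fused rings. It thought that neither the aminoalkyl group on C1 nor the amino group on C7 would help. The forecaster concluded that the product should lie high above the reactant. From that it inferred a saddle point that should look like the product, with C1 close to tetrahedral. The new bond was expected to be closer to a normal single bond than to the nonbonded separation in the reactant. The forecaster judged that the barrier should be of the size that goes with undoing such a ring and building two small rings at once.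

Now to the geometry of the saddle point. The calculation gives C1-N3 measuring 1.89 Å at the transition state. Before you read bond orders you need a definition: by bond order is meant the Wiberg bond order in the IAO basis, by charge the IAO charge, at B3LYP-D3(BJ)/def2-SVP on the data set's geometries. The calculation then gives a C1-N3 bond order of 0.47 at the transition state, and C1-N3 has made 41% of its change in bond order. What about the bonds around it? The calculation gives a C1-C6 bond order of 1.04, an N9-C1 bond order of 1.18 and a C7-C6 bond order of 1.45. For another ring bond it gives a C7-N3 bond order of 1.13. On the two atoms that join, it finds a charge of 0.32 e on C1 and a charge of -0.41 e on N3.

How high is the climb? A convention comes before any energy: unless something else is named, an energy here is an electronic energy at B3LYP-D3/TZVP in the gas phase, and a barrier is counted from the reactant as the data set optimised it on its own. The RGD1 data set gives the energies, at B3LYP-D3/TZVP; ours, on the set's geometries, are the bond orders and charges, at B3LYP-D3(BJ)/def2-SVP; the set assigned the saddle point to this reaction with a trained classifier, and it reports no path followed from it at a DFT level. The calculation gives a 98.5 kcal/mol barrier in electronic energy at B3LYP-D3/TZVP in the gas phase (above the reactant as the data set optimised it on its own). Between the two sides it gives a 76.6 kcal/mol reaction energy in electronic energy at B3LYP-D3/TZVP in the gas phase (between the molecules of the two sides, each as the data set optimised it on its own). For the way back it gives a reverse barrier of 21.9 kcal/mol in electronic energy at B3LYP-D3/TZVP in the gas phase (above the product as the data set optimised it on its own).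

Now the verdicts, item by item. On the length of the new bond: the blind forecast of 1.75 Å for C1-N3 at the transition state is 0.14 Å shorter than the calculated value and counts as a hit. On the position of the saddle point: the blind forecast that the transition state would be late does not hold: the transition state is central. On the barrier: the blind forecast of 72.0 kcal/mol for the barrier in electronic energy at B3LYP-D3/TZVP in the gas phase (above the reactant as the data set optimised it on its own) lies 26.5 kcal/mol under the calculated value.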